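The reactant `C=[CH:7][C:1](=O)C[CH:5]=[C:8](N)N` is an open chain. C1 is a carbonyl carbon that bears the vinyl group through C7 on one side and a methylene group on the other. That methylene group leads on to C5, which is drawn with a double bond to C8, and C8 carries two amino groups.

What has to change to reach `C=[CH:7][C:8](N)(N)[C@H:5]1C[C:1]1=O`? C1-C5 forms and closes a three-membered ring made of C1, the methylene carbon and C5. C8-C7 forms and C1-C7 breaks, so the vinyl group moves from the carbonyl carbon to the carbon with the two amino groups. C8-C5 drops to a single bond. The reacting atoms C1, C5, C8 and C7 make up a ring of four atoms at the transition state.

How would one picture the sequence from the structures alone? The forecaster reasoned that C5 would attack C1 as the opening motion. It reasoned that this attack would leave C8 short of electrons, and that only then would the vinyl group have a motive to migrate. The migration was expected to pass through a bridged arrangement, so the forecaster thought that C8-C7 would change before C1-C7. The forecaster pictured two stages over a single transition state: ring closure, then the shift.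

How high, and where on the path? The forecaster argued that the small ring should be costly to make, and that the lost conjugation of vinyl group and carbonyl group would go uncompensated. It therefore expected a late transition state and a high barrier.

Two conventions are needed from here on: energies are given in electronic energy at B3LYP-D3(BJ)/def2-SVP in the gas phase, unless something else is named, and a barrier is counted from the minimum at the reactant end of the path, and the bond orders are of Wiberg's kind, in the IAO basis and the charges are IAO charges.

Where do the atoms stand near the reactant end? The place to look is the gap between C5 and the carbonyl carbon, set beside the two bonds of the vinyl carbon C7: 26% into the stretch of the path in which the bonds change, the electronic energy at B3LYP-D3(BJ)/def2-SVP in the gas phase stands at 38.0 kcal/mol above the minimum at the reactant end of the path; C1-C5 is 1.84 Å long (bond order 0.35), C8-C7 is 2.48 Å long (0.03), C1-C7 is 1.55 Å long (0.95).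

Do ring closure and vinyl shift go hand in hand? For the two new bonds, along the path C1-C5 changes before C8-C7. For the old bond of the vinyl group, along the path C1-C7 lags behind C1-C5. On the two bonds of C7 against each other, the blind forecast that C8-C7 would change before C1-C7 along the path stays open: the calculation does not settle it.

Is there a pause between the two events? The forecast that the path would run in two stages does not hold: the path runs in one stage.

Where is the top? In the calculation the transition state comes at 66% of the stretch of the path in which the bonds change. As to its position, the blind forecast that the transition state would be late holds: judged by how far the bond changes have come, the transition state is late.

How high is the top? The path's own level yields a barrier in electronic energy above the minimum at the reactant end of the path at B3LYP-D3(BJ)/def2-SVP in the gas phase that comes to 81.9 kcal/mol. A second functional on the same geometries returns a barrier in electronic energy above the minimum at the reactant end of the path at ωB97M-V/def2-TZVP//B3LYP-D3(BJ)/def2-SVP in the gas phase that comes to 83.5 kcal/mol. Regarding the height, the blind forecast of 40.0 kcal/mol for the barrier in electronic energy above the minimum at the reactant end of the path at B3LYP-D3(BJ)/def2-SVP in the gas phase lies 41.9 kcal/mol under the calculated value.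

What remains at the product end? The three-membered ring and the new home of the vinyl group are the things to inspect there: 99% into the stretch of the path in which the bonds change, the electronic energy at B3LYP-D3(BJ)/def2-SVP in the gas phase stands at 54.6 kcal/mol above the minimum at the reactant end of the path; C1-C5 is 1.47 Å long (bond order 0.93), C8-C7 is 1.66 Å long (0.89), C1-C7 is 2.39 Å long (0.04).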